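How high is the barrier of this step, and how far does the number differ from one level of theory to another?

Let us begin with the bonds, in the step as drawn: `CCC[C:6]1=[CH:1][CH:11]=[C:7](C)[CH2:3][CH2:13]1.Cl[C:4]#[CH:8]>>CCC[c:6]1[cH:1][cH:11][c:7](C)[cH:3][cH:13]1.Cl[CH:4]=[CH2:8]`. H3-C8 and H13-C4 have to form, and H3-C3 and C13-H13 have to break. As drawn, from left to right, this step is a transfer of two hydrogens from a cyclohexadiene to an alkyne, drawn as one step.

Read the labels with me. In the ring of `CCC[C:6]1=[CH:1][CH:11]=[C:7](C)[CH2:3][CH2:13]1`, C3 and C13 are neighbours, and each of them is a ring carbon with two hydrogens; H3 is one of those on C3, and H13 is one of those on C13. C6 carries the propyl group and C7 carries the methyl group. The second molecule, `[CH:8]#[C:4]Cl`, has a triple bond between C8 and C4, with chlorine on C4 and one hydrogen on C8. So H3 ends up on C8 and the former H13 on C4: two neighbouring ring carbons each give up one hydrogen, and the two carbons of the triple bond each take one. The carbons C8 and C4 are joined by a double bond in `C=CCl`, and the ring comes out as `CCC[c:6]1[cH:1][cH:11][c:7](C)[cH:3][cH:13]1`, with one hydrogen on C3 and one on C13.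

The saddle point and the minima on both sides were optimised at B3LYP-D3(BJ)/def2-SVP, and every other level here is a single-point energy on those structures. Three questions are open. How high is the saddle point at the geometry's own level? What do the other levels give for those structures? How far does each of them lie from the geometry's own level?

Before any energy, one convention: the setting, unless another is named: electronic energy, B3LYP-D3(BJ)/def2-SVP, the gas phase, with a barrier measured from the separated molecules. The calculation gives a barrier of 21.4 kcal/mol in electronic energy above the separated molecules at B3LYP-D3(BJ)/def2-SVP in the gas phase.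

Now the other levels, on those structures. The first of them yields a barrier of 28.7 kcal/mol in electronic energy above the separated molecules at B3LYP/6-31G(d)//B3LYP-D3(BJ)/def2-SVP in the gas phase. The next carries a barrier of 27.3 kcal/mol in electronic energy above the separated molecules at B3LYP/def2-SVP//B3LYP-D3(BJ)/def2-SVP in the gas phase. The third brings a barrier of 27.1 kcal/mol in electronic energy above the separated molecules at ωB97X-D/def2-SVP//B3LYP-D3(BJ)/def2-SVP in the gas phase.

What of the two sides of the step themselves? The geometry's own level comes out with a -58.3 kcal/mol reaction energy in electronic energy between the separate, relaxed molecules of the two sides at B3LYP-D3(BJ)/def2-SVP in the gas phase. In the same order as before, next stands a -61.0 kcal/mol reaction energy in electronic energy between the separate, relaxed molecules of the two sides at B3LYP/6-31G(d)//B3LYP-D3(BJ)/def2-SVP in the gas phase. Then comes a -58.5 kcal/mol reaction energy in electronic energy between the separate, relaxed molecules of the two sides at B3LYP/def2-SVP//B3LYP-D3(BJ)/def2-SVP in the gas phase. After it stands a -56.6 kcal/mol reaction energy in electronic energy between the separate, relaxed molecules of the two sides at ωB97X-D/def2-SVP//B3LYP-D3(BJ)/def2-SVP in the gas phase.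

That leaves the third question, the distance of each barrier from the geometry's own level. In electronic energy in the gas phase, the change from B3LYP-D3(BJ)/def2-SVP to B3LYP/6-31G(d)//B3LYP-D3(BJ)/def2-SVP raises the barrier, counted from the separated molecules, by 7.3 kcal/mol. For the next level in the same order, in electronic energy in the gas phase, the change from B3LYP-D3(BJ)/def2-SVP to B3LYP/def2-SVP//B3LYP-D3(BJ)/def2-SVP raises the barrier, counted from the separated molecules, by 5.9 kcal/mol. And for the third, in electronic energy in the gas phase, the change from B3LYP-D3(BJ)/def2-SVP to ωB97X-D/def2-SVP//B3LYP-D3(BJ)/def2-SVP raises the barrier, counted from the separated molecules, by 5.7 kcal/mol.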